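`C1(C(OC)=O)[C@@H](c2nc([nH][c:2]2[Cl:9])CC)C(=C(NC=1C)C)C(OCCc1ccccc1)=O.C1C[NH:7]CC1`

Two bonds concern us on the board this morning, C2-N7 and C2-Cl9, in this reaction: `C1(C(OC)=O)[C@@H](c2nc([nH][c:2]2[Cl:9])CC)C(=C(NC=1C)C)C(OCCc1ccccc1)=O.C1C[NH:7]CC1>>c1(CC)[nH][c:2]([NH+:7]2CCCC2)c([C@H]2C(C(=O)OCCc3ccccc3)=C(C)NC(C)=C2C(OC)=O)n1.[Cl-:9]`. C2-N7 forms and C2-Cl9 breaks. The substrate holds a five-membered ring with two nitrogens. In that ring C2 is bonded to Cl9, to a nitrogen bearing hydrogen and to the carbon that carries the six-membered ring. The pyrrolidine brings N7, which bears one hydrogen. In the product N7 is bonded to C2 and bears a hydrogen and a formal positive charge, and Cl9 stands alone as an anion. The change drawn is an attack of a neutral amine at a chlorine-bearing heteroaryl carbon.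

How high is the saddle point between these two pictures? And which number do we mean when we say "the barrier": in what kind of energy, and counted from what? We write one line across the top of the board: values are gas-phase electronic energy, counted from the separated molecules, except where stated. The neural network potential OrbMol v2 supplied both geometries and energies. For our step the computation yields a barrier of 24.4 kcal/mol in electronic energy above the separated molecules. The path was traced from a single initial conformer.

Now we leave the bare electronic energy and turn to free energy. In the treatment of low modes after Grimme, the entropy of each vibration lies between that of a harmonic oscillator and that of a free rotor, the softer vibrations standing closer to the rotor, while zero-point energy and enthalpy stay harmonic. In free energy (298 K and 1 atm, Grimme's treatment of low modes), the barrier from the separated molecules lies 13.6 kcal/mol above its value in electronic energy. On the board we note a barrier of 38.0 kcal/mol in free energy above the isolated molecules.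

From where do we count for the substrate and the pyrrolidine: from the separate molecules, or from the pair that they form? From the complex of the two partners the electronic barrier is 9.6 kcal/mol higher than from the separate molecules. We write down a barrier of 34.0 kcal/mol in electronic energy above the complex of both partners. Beside it we put a barrier of 33.9 kcal/mol in free energy above the partners' complex.

Where does the step lead? This step has a reaction energy of -11.7 kcal/mol in electronic energy between the minima at either end, with the products still together as an ion pair (a count that starts at the reactant complex). The potential imitates ωB97M-V in def2-TZVPD. A correction fitted to DFT on related steps lowered the energy of the saddle point by three tenths of a kcal/mol.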